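`CC[C:4](/[CH:5]=[N:8]/C[Si](C)(C)C)=[N+:3]=[N-:6]`

Notes to self on this closure. Start with what is drawn. C4 carries an ethyl group and the diazo unit, with N3 bonded to C4 and N6 at the end of the chain. C5 is a CH next to C4, double-bonded to N8, and N8 carries the trimethylsilylmethyl group. The step as drawn: `CC[C:4](/[CH:5]=[N:8]/C[Si](C)(C)C)=[N+:3]=[N-:6]>>CC[c:4]1[cH:5][n:8](C[Si](C)(C)C)[n:6][n:3]1`. The step drawn here, read from left to right, is a ring closure of an alpha-diazoimine to a 1,2,3-triazole. N8-N6 is the one new bond. The product has a five-membered ring.

The forecaster pictured the lone pair of N8 swinging onto N6. The forecaster reasoned that a turn about C5-C4 would bring these atoms into reach at small cost. It judged N6 to be the electrophilic end of the diazo unit and N8 a decent nucleophile. The adjacent lone pairs on N8 and N6 should push the barrier up somewhat. Part of the product's cyclic delocalization should already help at the saddle point. The forecaster expected the barrier to include the conformational preparation. The forecaster reasoned that trading a high-energy open form for an aromatic triazole ring should make the reaction strongly downhill.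

Now the energies. The setting, unless another is named: electronic energy, ωB97M-V/def2-TZVP//B3LYP-D3(BJ)/def2-SVP, the gas phase, with a barrier measured from the reactant at its lowest located minimum. The climb to the saddle point comes out as a barrier of 10.4 kcal/mol in electronic energy above the reactant at its lowest located minimum at ωB97M-V/def2-TZVP//B3LYP-D3(BJ)/def2-SVP in the gas phase. The blind forecast of 10.0 kcal/mol for the barrier in electronic energy above the reactant at its lowest located minimum at ωB97M-V/def2-TZVP//B3LYP-D3(BJ)/def2-SVP in the gas phase was 0.4 kcal/mol too low, which counts as a hit.

Next, the kinds of energy. With zero-point energy included, the calculation has a barrier of 10.0 kcal/mol in electronic energy with zero-point energy above the reactant at its lowest located minimum at ωB97M-V/def2-TZVP//B3LYP-D3(BJ)/def2-SVP in the gas phase. The enthalpy of activation is the enthalpy of the saddle point minus that of the reactant, so it carries zero-point and thermal vibrational energy on top of the electronic energy. Here that means a barrier of 9.5 kcal/mol in enthalpy above the reactant at its lowest located minimum at ωB97M-V/def2-TZVP//B3LYP-D3(BJ)/def2-SVP in the gas phase. Going from electronic energy to enthalpy at B3LYP-D3(BJ)/def2-SVP in the gas phase moves the barrier, counted from the reactant at its lowest located minimum, by 0.9 kcal/mol: the two values count as about the same. Free energy comes next, with a barrier of 10.3 kcal/mol in free energy (harmonic, 1 atm) above the reactant at its lowest located minimum at ωB97M-V/def2-TZVP//B3LYP-D3(BJ)/def2-SVP in the gas phase. Going from electronic energy to free energy (harmonic, 1 atm) at B3LYP-D3(BJ)/def2-SVP in the gas phase moves the barrier, counted from the reactant at its lowest located minimum, by 0.1 kcal/mol: the two values count as about the same. Treating the low modes separately gives a barrier of 10.5 kcal/mol in free energy (low modes after Grimme, 1 atm) above the reactant at its lowest located minimum at ωB97M-V/def2-TZVP//B3LYP-D3(BJ)/def2-SVP in the gas phase. The standard state is the remaining choice: the harmonic route gives a barrier of 10.3 kcal/mol in free energy (harmonic, 1 M) above the reactant at its lowest located minimum at ωB97M-V/def2-TZVP//B3LYP-D3(BJ)/def2-SVP in the gas phase, and the low-mode route gives a barrier of 10.5 kcal/mol in free energy (low modes after Grimme, 1 M) above the reactant at its lowest located minimum at ωB97M-V/def2-TZVP//B3LYP-D3(BJ)/def2-SVP in the gas phase.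

Where does the count start? So far every barrier has been counted from the reactant at its lowest located minimum. The minimum at the reactant end of the path is a starting point of its own. From there the calculation has a barrier of 9.0 kcal/mol in electronic energy above the minimum at the reactant end of the path at ωB97M-V/def2-TZVP//B3LYP-D3(BJ)/def2-SVP in the gas phase.

Now where the step leads. The path ends with a reaction energy of -30.6 kcal/mol in electronic energy between the minima at the two ends of the path at ωB97M-V/def2-TZVP//B3LYP-D3(BJ)/def2-SVP in the gas phase. A second value is a reaction energy of -25.8 kcal/mol in electronic energy between the minima at the two ends of the path at B3LYP-D3(BJ)/def2-SVP in the gas phase. A third value is a reaction energy of -29.2 kcal/mol in electronic energy between the reactant and the product, each at its lowest located minimum at ωB97M-V/def2-TZVP//B3LYP-D3(BJ)/def2-SVP in the gas phase. On the reaction energy: the blind forecast of -30.0 kcal/mol for the reaction energy in electronic energy between the reactant and the product, each at its lowest located minimum at ωB97M-V/def2-TZVP//B3LYP-D3(BJ)/def2-SVP in the gas phase was 0.8 kcal/mol too low, which counts as a hit.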